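`[F:7][C:4][F:3].CC(C)(c1cccc(F)c1)[C:8]#[CH:9]>>CC(C)(c1cccc(F)c1)[C:8]1=[CH:9][C@@:4]1([F:7])[F:3]`

`[F:7][C:4][F:3].CCOC(=O)C(C)(C)[C:8]#[CH:9]>>CCOC(=O)C(C)(C)[C:8]1=[CH:9][C@@:4]1([F:7])[F:3]`

As drawn, from left to right, either reaction is an addition of a singlet carbene to an alkyne (a cyclopropene forms).

The single change between the two structures lies in one substituent of the alkyne: the 3-fluorophenyl member carries a benzene ring with a fluorine atom at its meta position, and the ethoxycarbonyl member carries an ethyl ester group in that place. The carbene partner is the same in both reactions, difluorocarbene, in which C4 bears the fluorine atoms F3 and F7. Each alkyne is terminal: C9 bears a hydrogen atom, and C8 bears a quaternary carbon with two methyl groups. The varied group stands on that quaternary carbon, which is the neighbour of C8, and two bonds separate C8 from the atom through which the group is attached. That atom is a ring carbon in the 3-fluorophenyl member and the carbonyl carbon in the ethoxycarbonyl member. In both reactions two bonds form, C4-C9 and C4-C8, and as drawn none breaks. C9-C8, a triple bond in the alkyne, drops to a double bond in the product. Each product is a cyclopropene, with a three-membered ring. The ring atoms are C4, C8 and C9: C4 carries F3 and F7, C9 carries its hydrogen atom, and C8 carries the quaternary carbon with its methyl groups and the varied group.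

A gap is called only where it is larger than 1.0 kcal/mol; either member's barrier starts from the separated molecules; one set of geometries, from B3LYP-D3(BJ)/def2-SVP, serves both levels; the numbers compared are electronic energies in the gas phase.

At B3LYP/def2-SVP the barrier is 10.1 kcal/mol for the 3-fluorophenyl member and 7.5 kcal/mol for the ethoxycarbonyl member: the two lie 2.6 kcal/mol apart, and the ethoxycarbonyl member has the lower barrier.

At B3LYP-D3(BJ)/def2-SVP one finds a barrier of 5.7 kcal/mol for the 3-fluorophenyl member and of 2.4 kcal/mol for the ethoxycarbonyl member: the ethoxycarbonyl member has the lower barrier, by 3.3 kcal/mol.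

Set against B3LYP/def2-SVP, B3LYP-D3(BJ)/def2-SVP moves the 3-fluorophenyl member's barrier by -4.4 kcal/mol and the ethoxycarbonyl member's by -5.1 kcal/mol; taken as the ethoxycarbonyl member's barrier less the 3-fluorophenyl member's, the gap is -2.6 kcal/mol at B3LYP/def2-SVP and -3.3 kcal/mol at B3LYP-D3(BJ)/def2-SVP, a move of 0.7 kcal/mol.

Taking the counted pairs of the class together, 44 pairs of 32 reactions, the same change of level moves a barrier by 4.4 kcal/mol in the median and a pair's gap by 0.5 kcal/mol, sizes without sign; eight of ten gaps move by 0.8 kcal/mol or less; 12 of the pairs have a gap that is called at B3LYP/def2-SVP: at B3LYP-D3(BJ)/def2-SVP the order is kept in 10 of these, turned round in none and too close to call in 2; this pair is among those counted.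

When a further pair of the class is taken up, carry the gap over from B3LYP/def2-SVP to B3LYP-D3(BJ)/def2-SVP unchanged and allow 0.8 kcal/mol, which covers eight cases of ten; the barriers themselves move at least twice as far: 4.4 kcal/mol in the median against 0.5 kcal/mol; how true either level is lies outside these numbers.

This pair's own move of the gap, 0.7 kcal/mol, lies within the 0.8 kcal/mol that covers eight cases of ten; the pair's order holds: the ethoxycarbonyl member has the lower barrier at B3LYP/def2-SVP and at B3LYP-D3(BJ)/def2-SVP.

How often such an estimate holds was counted on some computed cases of the class; for further cases it may hold less often.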